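The first thought on seeing these structures goes to one selenium atom that carries both an oxygen and an allyl chain: `C[Se@:5](=[O:2])[CH2:1]/[CH:6]=[CH:4]/c1cc(F)cc(F)c1>>C[Se:5][O:2][C@@H:4](c1cc(F)cc(F)c1)[CH:6]=[CH2:1]`. As drawn, from left to right, this step is a [2,3]-sigmatropic rearrangement of an allylic sulfoxide or selenoxide (the Mislow-Evans type). In the drawing, Se5 carries a methyl group, O2 and C1. C1 is a methylene joined to C6, and C6 is double-bonded to C4. C4 bears a phenyl ring with two fluorines, each meta to the attachment point. On the right-hand side O2 sits on C4, a double bond joins C6 and C1, and Se5 keeps its methyl group and O2. So C4-O2 forms, C1-Se5 breaks, C4-C6 drops to a single bond, C6-C1 rises to a double bond and Se5-O2 drops to a single bond.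

The forecaster reasoned that O2 should attack C4 while C1-Se5 is released. It pictured Se5, O2, C4, C6 and C1 in one ring at the transition state, with both changing bonds partly made at one moment and no intermediate. The aryl group should lose its conjugation with the alkene on the way to the product, and that should nudge the barrier upward. The forecaster argued that a long, weak selenium-carbon bond and a highly polarized selenium-oxygen bond should still keep the climb easy. From these two points the forecaster inferred a figure for the barrier. The breaking bond was thought to stretch well beyond a normal single bond. The forecaster expected C4-O2 to stay long since the benzylic carbon should still be largely trigonal. The forecaster judged the transition state central since both bonds should have changed to a like degree and the step should be only mildly exothermic.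

The calculation locates a saddle point with a single imaginary frequency of 181i cm-1. C4-O2 makes up 65% of the stretching of the two forming and breaking bonds in the imaginary mode, and C1-Se5 makes up 35% of the stretching of the two forming and breaking bonds in the imaginary mode. The path starts with C1-Se5 at 2.03 Å at the reactant end of the path and reaches C1-Se5 at 2.62 Å at the transition state. The forecast of 2.35 Å for C1-Se5 was 0.27 Å too short. The forming bond appears as C4-O2 at 1.43 Å at the product end of the path, and as C4-O2 at 2.13 Å at the transition state. The forecast of 2.10 Å for C4-O2 was 0.03 Å too short, which counts as a hit.

How far have the two bonds come at that point? The bond orders are of Wiberg's kind, in the IAO basis and the charges are IAO charges, at B3LYP-D3(BJ)/def2-SVP. The saddle point carries a bond order of 0.31 for C4-O2 at the transition state and a bond order of 0.34 for C1-Se5. C4-O2 has covered 31% of the way to its product bond order, and C1-Se5 has covered 57% of the way to its product bond order. By this measure the two bonds have changed less equally than the forecaster expected. The two forming and breaking bonds have made 44% of their change in bond order on average. The blind forecast that the transition state would be central holds: the transition state is central. At the transition state, C4-O2 is less advanced than C1-Se5. Within the ring, the saddle point also has a bond order of 1.50 for C6-C1 at the transition state, a bond order of 1.41 for C4-C6 and a bond order of 1.17 for Se5-O2. Selenium runs from Se5 with a charge of 1.09 e at the reactant end of the path to Se5 with a charge of 0.72 e at the transition state. Oxygen runs from O2 with a charge of -0.87 e at the reactant end of the path to O2 with a charge of -0.71 e at the transition state.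

The energy of the step comes next. Unless something else is named, an energy here is an electronic energy at ωB97M-V/def2-TZVP on geometries from B3LYP-D3(BJ)/def2-SVP in the gas phase and a barrier is counted from the minimum at the reactant end of the path. Over the whole step the calculation gives a reaction energy that comes to -13.3 kcal/mol in electronic energy between the minima at the two ends of the path at ωB97M-V/def2-TZVP//B3LYP-D3(BJ)/def2-SVP in the gas phase. The climb comes out as a barrier that comes to 16.8 kcal/mol in electronic energy above the minimum at the reactant end of the path at ωB97M-V/def2-TZVP//B3LYP-D3(BJ)/def2-SVP in the gas phase. The blind forecast of 17.0 kcal/mol for the barrier in electronic energy above the minimum at the reactant end of the path at ωB97M-V/def2-TZVP//B3LYP-D3(BJ)/def2-SVP in the gas phase was 0.2 kcal/mol too high, which counts as a hit.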